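`[H]/N=C1/N[C@]2(CC[C@@H:6]([N:3]([C:1](=[O:2])[C@@H:4](C)Oc3cccc(Cl)c3)[CH3:5])CC2)C(=O)N1Cc1ccccc1`

First, the neighbours. The carbonyl carbon C1 carries the oxygen O2 and the branched carbon C4, which holds a methyl group, a hydrogen and a chlorophenoxy group. The nitrogen N3 carries the methyl carbon C5 and C6, a methine carbon of a cyclohexane ring, and the benzyl-bearing ring at the far end of that cyclohexane is only a spectator here.

`[H]/N=C1/N[C@]2(CC[C@@H:6]([N:3]([C:1](=[O:2])[C@@H:4](C)Oc3cccc(Cl)c3)[CH3:5])CC2)C(=O)N1Cc1ccccc1`

The moving part is C1-N3. No bond forms or breaks: this is a turn around the bond from carbon to nitrogen in a tertiary amide. The atoms to track through the turn are O2, C5 and C6. The energies and coordinates were produced by a neural network potential named OrbMol v2.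

The forecaster had the drawing, the type of step and a note on the start, and no number. It reasoned that the nitrogen lone pair fed into the carbonyl, giving the axis partial double-bond character, and that breaking this overlap set most of the barrier, which in the gas phase, with nothing polar around to favour the planar amide, looked like the ordinary cost for a simple tertiary amide. It then noticed the branched C4 on the acyl side and the bulky C6 on the nitrogen, judged the planar forms crowded, and trimmed the barrier a little for the strain that twisting relieved. At the start it placed C6 beside the small O2 and the small C5 facing C4, with the methine hydrogen resting in the amide plane toward O2, a comfortable arrangement. At the end the ring methine had to face C4, which meant a clash, but it reasoned that C4 could turn its hydrogen inward, and it kept the penalty modest. For the saddle point it pictured the nitrogen going pyramidal and its lone pair leaving conjugation, which took C1-N3 to nearly a single bond, with crowding keeping it a little stretched.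

The measure is gas-phase electronic energy, from the starting form, if nothing else is said. The turn costs a 17.4 kcal/mol barrier in electronic energy. A single initial conformer underlies the barrier. The step also carries a barrier of 17.3 kcal/mol in free energy (298 K, one atmosphere, Grimme's treatment of low modes). The guess of 16.0 kcal/mol for the barrier in electronic energy turned out 1.4 kcal/mol too low. OrbMol v2 imitates ωB97M-V in def2-TZVPD.

Next come the two minima. The second minimum sits 10.1 kcal/mol above the first in electronic energy, and in free energy at 298 K the end lies at 11.0 kcal/mol against the start. The guess for end minus start in electronic energy, 1.5 kcal/mol, turned out 8.6 kcal/mol too low. The ledger also lists 7.3 kcal/mol in electronic energy for the reverse step.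

Now the path, atom by atom. The side of O2 is held by C6 at the start and by C5 at the end. At the start the dihedral angle O2-C1-N3-C5 is about 180°, at the transition state 52°, at the end about 5°, and at the transition state the dihedral angle O2-C1-N3-C6 comes to -75°; it is about -5° at the start and about -145° at the end. At the transition state C6 and C5 straddle the carbonyl plane and lean toward O2. C1-N3 goes from 1.36 Å at the start to 1.43 Å in the transition state and to 1.37 Å at the end. On the axis at the saddle point the forecaster offered 1.45 Å, which is 0.02 Å too long. The total of the bond angles around N3 moves from 360° through about 335° in the transition state to 353°. C1-O2 moves from 1.22 Å at the start to 1.20 Å in the transition state and to 1.22 Å at the end, and C1-C4 moves from 1.54 Å through 1.53 Å at the saddle point to 1.53 Å. A turn about C4-C1 comes with the motion. Just one of the two ways over the top was computed.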